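`C[C@H:8]1[CH:3]=[C:9](C(F)F)[CH2:5][N:7]=[N:6]1`

Start with what hangs on the ring. C8 carries a methyl group and one hydrogen and is drawn as a stereocentre; it is bonded to N6 on one side and to C3 on the other. C9, reached from C8 by way of C3, carries a difluoromethyl group. C3 holds a single hydrogen. C5 is a bare methylene, with two hydrogens and no other substituent, and it sits between C9 and N7. N6 and N7 carry no substituent at all. So the two carbons bonded to nitrogen are unlike each other: C8 bears a methyl group, and C5 bears none, with the difluoromethyl group on its neighbour C9.

The step as drawn is `C[C@H:8]1[CH:3]=[C:9](C(F)F)[CH2:5][N:7]=[N:6]1>>C/[CH:8]=[CH:3]/[C:9](C(F)F)=[CH2:5].[N:7]#[N:6]`.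

The step drawn here, read from left to right, is a retro-Diels-Alder loss of dinitrogen from a 3,6-dihydropyridazine to a diene.

The starting molecule, `C[C@H:8]1[CH:3]=[C:9](C(F)F)[CH2:5][N:7]=[N:6]1`, is a six-membered ring of four carbons and two nitrogens, with the atoms running C8, C3, C9, C5, N7, N6 around it. It holds two double bonds, one between C3 and C9 and one between N7 and N6. Two bonds break: C8-N6 and C5-N7. These are the two carbon-nitrogen single bonds of the ring. With both of them gone the ring is open, and the N7-N6 unit leaves as dinitrogen, `[N:7]#[N:6]`. No bond forms between atoms that were apart in the ring; every other change is one of order between atoms already joined. N7-N6 rises to a triple bond. C8-C3 rises to a double bond. C9-C5 rises to a double bond. C3-C9 drops to a single bond.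

What remains is the open-chain diene `[CH2:5]=[C:9](/[CH:3]=[CH:8]/C)C(F)F`, a chain of four carbons running C8, C3, C9, C5. Its two double bonds are C8-C3 and C9-C5, and the single bond C3-C9 joins them. The methyl group stays on C8, which is no longer a stereocentre; it is drawn trans to C9 across C8-C3. The difluoromethyl group stays on C9, an inner carbon of the diene, right beside the methylene end C5.

Energies are electronic, at B3LYP-D3(BJ)/def2-SVP in the gas phase, counted from the minimum at the reactant end of the path; how far a bond has come means the share made of its change in Wiberg bond order between the path's two ends. The barrier comes to 9.1 kcal/mol, the reaction energy to -31.1 kcal/mol. The saddle point in numbers: C8-N6 1.90 Å (bond order 0.53) and C5-N7 1.77 Å (bond order 0.63). 38%: so far, on the mean, the two breaking bonds have come at the saddle point; over 274 steps of the class, computed alike, the median is 38%, and the middle eight tenths run from 35% to 41%: this step lies inside that span. Halved at the median of their reaction energies, -31.5 kcal/mol, these steps show a median of 38% at the saddle points of the more downhill half and of 39% in the other half: in this class the two halves do not part clearly; this step is of the less downhill half. Taken class by class, 87 classes computed alike: the classes' saddle points lie at a median of 27% in the third with the most downhill median reaction energies (-107.9 kcal/mol to -31.5 kcal/mol), 39% in the middle third, 51% in the third at the uphill end (-9.5 kcal/mol to +39.7 kcal/mol); this step's class, at -31.5 kcal/mol, belongs to the first third; for related steps textbooks know this direction, the more downhill the earlier the saddle point, as the Hammond postulate.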